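The forecaster could see the two structures, the list of bonds that change and what was being asked, and it could see no number from the calculation. The step as drawn is `C[C:8](C)([NH:1]O)[CH:7](O)[OH:3]>>C[C:8](C)([OH:3])[C@H:7](O)[NH:1]O`.

Read the left side as a chemist would read any drawing. C8 carries two methyl groups and the nitrogen N1 of a hydroxylamino group. C7 carries a hydrogen and two hydroxyl groups, and one of those hydroxyl groups holds the oxygen O3. On the right side, O3 is bonded to C8 and N1 is bonded to C7, next to the remaining hydroxyl group. C7 and C8 stay bonded to each other on both sides, so two groups simply trade places across one carbon-carbon bond. Two bonds form, C7-N1 and C8-O3, and two break, C7-O3 and C8-N1.

From these structures the forecaster reasoned that O3 and N1 would have to slide across the bond between the two carbons in one concerted double shift. It pictured both heteroatoms shared between the two carbons on the way over. The forecaster argued that neither migrating group would have a pi system to spread electrons during the shift. It reasoned that both atoms would hold their lone pairs tightly. The forecaster concluded that a double shift of sigma-bonded groups should cost far more than a simple bond rotation or a single heteroatom migration.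

It reasoned that the tertiary alcohol in the product would be favourable, while the nitrogen next to the remaining hydroxyl would be slightly less so. The forecaster inferred that the net change should be small, and that the transition state should lie roughly midway. It expected O3 to stand nearly symmetrically between C7 and C8. Both of those contacts should be stretched well past a normal carbon-oxygen single bond and stay short of a nonbonded contact.

What I want from the calculation is the height of the climb, and then the geometry at the top of it. Barriers are counted from the minimum at the reactant end of the path; unless something else is named they are given in electronic energy, in the gas phase, at ωB97M-V/def2-TZVP//B3LYP-D3(BJ)/def2-SVP. At the transition state the reacting atoms form a ring of four atoms. The saddle point has a single imaginary frequency of 752i cm-1. In the calculation the climb is a barrier in electronic energy above the minimum at the reactant end of the path at ωB97M-V/def2-TZVP//B3LYP-D3(BJ)/def2-SVP in the gas phase that comes to 96.6 kcal/mol. The blind forecast of 48.0 kcal/mol for the barrier in electronic energy above the minimum at the reactant end of the path at ωB97M-V/def2-TZVP//B3LYP-D3(BJ)/def2-SVP in the gas phase was 48.6 kcal/mol too low. For the step as a whole the calculation has a 0.8 kcal/mol reaction energy in electronic energy between the minima at the two ends of the path at ωB97M-V/def2-TZVP//B3LYP-D3(BJ)/def2-SVP in the gas phase.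

Next comes the oxygen on its way across. O3 starts on C7, with C7-O3 at 1.40 Å at the reactant end of the path. The optimised structure has C7-O3 at 1.99 Å at the transition state. The forecast of 1.95 Å for C7-O3 was 0.04 Å too short, which counts as a hit. The oxygen ends on C8, with C8-O3 at 1.42 Å at the product end of the path. The saddle point shows C8-O3 at 1.92 Å at the transition state. The forecast of 1.95 Å for C8-O3 was 0.03 Å too long, which counts as a hit. C7-O3 at the transition state, 1.99 Å, is longer than C8-O3, 1.92 Å.

The nitrogen makes the opposite trip. N1 starts on C8, with C8-N1 at 1.48 Å at the reactant end of the path, and the saddle point has C8-N1 at 2.24 Å at the transition state. It ends on C7, with C7-N1 at 1.45 Å at the product end of the path, and the saddle point has C7-N1 at 2.39 Å at the transition state.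

Lengths alone leave two questions open: how is charge spread over these atoms, and how far has each bond come? The bond orders are of Wiberg's kind, in the IAO basis and the charges are IAO charges, at B3LYP-D3(BJ)/def2-SVP. The nitrogen starts with a charge of -0.24 e on N1 at the reactant end of the path and shows a charge of -0.49 e on N1 at the transition state. The oxygen starts with a charge of -0.54 e on O3 at the reactant end of the path and shows a charge of -0.65 e on O3 at the transition state. The carbon that gives up the nitrogen starts with a charge of 0.12 e on C8 at the reactant end of the path and shows a charge of 0.23 e on C8 at the transition state.

The motion across the saddle point is shared among the four bonds. C8-O3 makes up 34% of the stretching of the four forming and breaking bonds in the imaginary mode, and C8-N1 makes up 30% of the stretching of the four forming and breaking bonds in the imaginary mode. In the same mode, C7-O3 makes up 19% of the stretching of the four forming and breaking bonds in the imaginary mode, and C7-N1 makes up 17% of the stretching of the four forming and breaking bonds in the imaginary mode.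

Now the bonds themselves. Of the two that break, the bond order of C8-N1 at the transition state, 0.25, is smaller than that of C7-O3, 0.32. Of the two that form, the bond order of C8-O3 at the transition state, 0.39, is larger than that of C7-N1, 0.20. C7-O3 has made 69% of its change in bond order at the transition state, and C8-N1 has made 75% of its change in bond order. For the new bonds, C8-O3 has made 40% of its change in bond order, and C7-N1 has made 18% of its change in bond order. Along the path C7-N1 lags behind C8-N1, and along the path C7-N1 lags behind C7-O3. On average the four forming and breaking bonds stand at 51% of their change in bond order at the transition state. The blind forecast that the transition state would be central holds: the transition state is central.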